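What can be read off the drawing before any energy is asked for? In `CC(=O)OC[CH2:4][N+:7]#[C-:5]` the isocyanide nitrogen N7 sits on the methylene carbon C4, and the terminal carbon C5 carries the formal negative charge while N7 carries the positive one. C4 is joined to a further methylene carbon, which bears the oxygen of an acetate ester. In `CC(=O)OC[CH2:4][C:5]#[N:7]` the same two-atom unit is turned round. C4-N7 breaks and C4-C5 forms, and the ester group is drawn the same on both sides.

How high would one put the climb from the drawing alone? The forecaster pictured C4 bridging N7 and C5 in a triangular arrangement at the top. It reasoned that a primary alkyl carbon with no stabilising group on it should migrate only at a high cost. The forecaster judged the ester group to be a spectator, so it expected the barrier of a plain alkyl isocyanide. For the reaction energy, the forecaster argued that the nitrile should lie below the isocyanide because it would shed the charge separation and because the new single bond should be the stronger one.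

Which number is meant by the barrier? A convention has to be fixed: what follows is electronic energy at ωB97M-V/def2-TZVP on geometries from B3LYP-D3(BJ)/def2-SVP in the gas phase wherever nothing else is named, with each barrier counted from the reactant at its lowest located minimum. On that footing the saddle point stands as a 38.3 kcal/mol barrier in electronic energy above the reactant at its lowest located minimum at ωB97M-V/def2-TZVP//B3LYP-D3(BJ)/def2-SVP in the gas phase. As for the height, the blind forecast of 38.0 kcal/mol for the barrier in electronic energy above the reactant at its lowest located minimum at ωB97M-V/def2-TZVP//B3LYP-D3(BJ)/def2-SVP in the gas phase came out 0.3 kcal/mol too low, which counts as a hit.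

From where is that counted? There is a second starting point, and following the path back from the saddle point leads to a 37.7 kcal/mol barrier in electronic energy above the minimum at the reactant end of the path at ωB97M-V/def2-TZVP//B3LYP-D3(BJ)/def2-SVP in the gas phase.

What does the bare electronic energy leave out? Zero-point energy is the vibrational energy that a molecule keeps even in its lowest vibrational state. With it included the calculation finds a 36.5 kcal/mol barrier in electronic energy with zero-point energy above the reactant at its lowest located minimum at ωB97M-V/def2-TZVP//B3LYP-D3(BJ)/def2-SVP in the gas phase. The thermal terms then lead to a 36.5 kcal/mol barrier in enthalpy above the reactant at its lowest located minimum at ωB97M-V/def2-TZVP//B3LYP-D3(BJ)/def2-SVP in the gas phase. Next in line is a 36.5 kcal/mol barrier in free energy (harmonic, 1 atm) above the reactant at its lowest located minimum at ωB97M-V/def2-TZVP//B3LYP-D3(BJ)/def2-SVP in the gas phase. As a shift, going from electronic energy to free energy (harmonic, 1 atm) at B3LYP-D3(BJ)/def2-SVP in the gas phase lowers the barrier, counted from the reactant at its lowest located minimum, by 1.9 kcal/mol. What does another treatment of the soft vibrations give? The answer is a 36.4 kcal/mol barrier in free energy (low modes after Grimme, 1 atm) above the reactant at its lowest located minimum at ωB97M-V/def2-TZVP//B3LYP-D3(BJ)/def2-SVP in the gas phase. And the other standard state? One molecule stands on each side of the climb, and the computed value is a 36.4 kcal/mol barrier in free energy (low modes after Grimme, 1 M) above the reactant at its lowest located minimum at ωB97M-V/def2-TZVP//B3LYP-D3(BJ)/def2-SVP in the gas phase.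

What remains is the balance between the two ends. The two relaxed molecules give a reaction energy in electronic energy between the separate, relaxed molecules of the two sides at ωB97M-V/def2-TZVP//B3LYP-D3(BJ)/def2-SVP in the gas phase that comes to -20.3 kcal/mol. The blind forecast of -22.0 kcal/mol for the reaction energy in electronic energy between the separate, relaxed molecules of the two sides at ωB97M-V/def2-TZVP//B3LYP-D3(BJ)/def2-SVP in the gas phase came out 1.7 kcal/mol too low, which counts as a hit.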